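`O=[C:4]1[O:1][C@@H:8]2[CH:6]=[CH:3][C@@:5]1(F)[CH:10]=[C:9]2c1ncco1>>O=[C:4]=[O:1].F[c:5]1[cH:3][cH:6][cH:8][c:9](-c2ncco2)[cH:10]1`

`O=[C:4]1[O:1][C@@H:8]2[CH:6]=[CH:3][C@@:5]1(F)[CH:10]=[CH:9]2>>O=[C:4]=[O:1].F[c:5]1[cH:3][cH:6][cH:8][cH:9][cH:10]1`

One class holds both reactions shown: taken from left to right as drawn, either one is a retro-Diels-Alder loss of carbon dioxide from the bicyclic adduct of a 2-pyrone and an alkyne.

The oxazol-2-yl member carries an oxazol-2-yl ring on C9 where the hydrogen member carries a hydrogen, and that is the single change between the two structures. The left-hand side of each reaction is one bicyclic molecule: a six-membered carbon ring of C5, C3, C6, C8, C9 and C10, bridged between C5 and C8 by C4 and O1. C5 bears the fluorine, and C4 bears the carbonyl oxygen. The carbon ring has two drawn double bonds, C3-C6 and C10-C9. The right-hand side of each reaction is two molecules: carbon dioxide and a benzene ring with the fluorine on C5. In the hydrogen member that ring is fluorobenzene; in the oxazol-2-yl member it also bears the oxazol-2-yl ring on C9.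

In both reactions C5-C4 and C8-O1 break, and the bridge is gone from the carbon ring. O1-C4 rises to a double bond in carbon dioxide. The right-hand side has no bond between atoms that are unbonded on the left. In the benzene ring, C5-C3, C5-C10, C6-C8 and C8-C9 gain double-bond character.

On the left, the changed group stands on C9, next to C8, which loses its bond to O1, and C10 lies between C9 and C5, which loses its bond to C4. On the right, the group stands on C9 of the benzene ring, between C8 and C10.

Only the kind of energy changes; level and medium stay B3LYP-D3(BJ)/def2-SVP and the gas phase; which member has the lower, that is the more negative, reaction energy is said only for differences above 1.0 kcal/mol; both reaction energies are defined alike: the difference between the separate, relaxed molecules of the two sides, with the left-hand side subtracted; the four numbers rest on the structures optimised at B3LYP-D3(BJ)/def2-SVP, on which the harmonic frequencies are computed at the same level; free energy is meant at 298.15 K, with each molecule as an ideal gas at 1 atm; where one molecule becomes two, vibration is traded for the free motion of a further molecule, and the entropy so gained puts the reaction energy in free energy below the electronic one.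

In electronic energy, -51.2 kcal/mol is computed as the reaction energy of the oxazol-2-yl member, -53.5 kcal/mol as that of the hydrogen member; the difference comes to 2.3 kcal/mol, and the lower value belongs to the hydrogen member.

In free energy the oxazol-2-yl member shows a reaction energy of -64.4 kcal/mol, the hydrogen member one of -66.2 kcal/mol; the difference comes to 1.8 kcal/mol, and the lower value belongs to the hydrogen member.

Subtracting the oxazol-2-yl member's reaction energy from the hydrogen member's gives the energy of a formal exchange: the hydrogen member's reaction forwards, the oxazol-2-yl member's backwards.

As the kind of energy changes, the oxazol-2-yl member's reaction energy shifts by -13.2 kcal/mol, the hydrogen member's by -12.7 kcal/mol; with its sign, the difference is -2.3 kcal/mol before and -1.8 kcal/mol after the change, 0.5 kcal/mol apart.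

For this class the count runs over 326 pairs, which draw on 245 reactions: one reaction energy shifts by 13.4 kcal/mol and a pair's difference by 0.4 kcal/mol (median sizes); in eight pairs out of ten the difference changes by 0.8 kcal/mol at most; of 247 pairs with a lower member in electronic energy, that member is still the lower in free energy in 213, the other one in none, and the call is too close in 34; this pair is part of that count.

If a further pair from the class is to be judged, take the difference in free energy to be its value in electronic energy: within 0.8 kcal/mol of that value eight times out of ten; the lower member stays the lower in 213 of 247 pairs that can be ranked; single reaction energies are shifted at least twice as much, 13.4 kcal/mol against 0.4 kcal/mol in the median; what is measured is the change of the kind of energy, not the error of the harmonic treatment.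

This pair: a change of 0.5 kcal/mol in the difference, within the 0.8 kcal/mol that covers eight pairs in ten; in electronic energy as in free energy, the lower reaction energy belongs to the hydrogen member.

How often such an estimate holds was counted on some computed cases of the class; for further cases it may hold less often.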